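The diene `[CH2:8]=[CH:6]/[CH:2]=[CH:9]/Cl` carries a chlorine atom on C9, one end of its four-carbon chain, and an unsubstituted methylene group, C8, at the other end. The aldehyde `CC(C)[CH:7]=[O:3]` bears an isopropyl group on the carbonyl carbon C7, which is doubly bonded to O3. In the drawn product `CC(C)[C@@H:7]1[CH2:8][CH:6]=[CH:2][C@H:9](Cl)[O:3]1` the ring has six members. C8-C7 forms and C9-O3 forms in the same step, while C6-C2 rises to a double bond. C8-C6, C2-C9 and C7-O3 each drop to a single bond. The transition state is endo.

The forecaster reasoned that a carbonyl group should be a poor partner for a simple diene, because its pi bond is strong. It reasoned that the isopropyl group on the carbonyl carbon would add to the cost of the approach. The barrier was therefore expected to lie above that of an all-carbon cycloaddition. For the reaction energy, the forecaster argued that giving up a carbonyl pi bond should pay back less than giving up an alkene pi bond. The forecaster thought that the strong new carbon-oxygen sigma bond would still leave the step clearly downhill.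

For the numbers, energies are given in electronic energy at ωB97M-V/def2-TZVP//B3LYP-D3(BJ)/def2-SVP in the gas phase, unless something else is named, and a barrier is counted from the separated molecules. The saddle point corresponds to a barrier of 25.4 kcal/mol in electronic energy above the separated molecules at ωB97M-V/def2-TZVP//B3LYP-D3(BJ)/def2-SVP in the gas phase. On the height of the climb, the blind forecast of 28.0 kcal/mol for the barrier in electronic energy above the separated molecules at ωB97M-V/def2-TZVP//B3LYP-D3(BJ)/def2-SVP in the gas phase was 2.6 kcal/mol too high. The blind forecast of -20.0 kcal/mol for the reaction energy in electronic energy between the separate, relaxed molecules of the two sides at ωB97M-V/def2-TZVP//B3LYP-D3(BJ)/def2-SVP in the gas phase was 8.7 kcal/mol too high.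

The kind of energy is varied next. Zero-point energy is the vibrational energy that a molecule keeps even in its lowest vibrational state. As for its effect, going from electronic energy to electronic energy with zero-point energy at B3LYP-D3(BJ)/def2-SVP in the gas phase raises the barrier, counted from the separated molecules, by 2.2 kcal/mol. With it included, the calculation gives a barrier of 27.5 kcal/mol in electronic energy with zero-point energy above the separated molecules at ωB97M-V/def2-TZVP//B3LYP-D3(BJ)/def2-SVP in the gas phase. The thermal terms lead to a barrier of 26.4 kcal/mol in enthalpy above the separated molecules at ωB97M-V/def2-TZVP//B3LYP-D3(BJ)/def2-SVP in the gas phase. The next kind is a barrier of 41.0 kcal/mol in free energy (harmonic, 1 atm) above the separated molecules at ωB97M-V/def2-TZVP//B3LYP-D3(BJ)/def2-SVP in the gas phase. Treating the low modes differently yields a barrier of 41.6 kcal/mol in free energy (low modes after Grimme, 1 atm) above the separated molecules at ωB97M-V/def2-TZVP//B3LYP-D3(BJ)/def2-SVP in the gas phase. A change of standard state leaves a barrier of 39.1 kcal/mol in free energy (harmonic, 1 M) above the separated molecules at ωB97M-V/def2-TZVP//B3LYP-D3(BJ)/def2-SVP in the gas phase.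

The level of theory can be exchanged as well: on the geometries optimised at B3LYP-D3(BJ)/def2-SVP, the saddle point's and those of the minima on both sides, the barrier in electronic energy above the separated molecules in the gas phase comes to 20.9 kcal/mol at B3LYP-D3(BJ)/def2-SVP, 20.2 kcal/mol at B3LYP-D3(BJ)/6-31G(d), 22.4 kcal/mol at M06-2X/6-31G(d), 25.6 kcal/mol at M06-2X/def2-TZVP and 25.4 kcal/mol at ωB97M-V/def2-TZVP. Against the geometry's own level, going from B3LYP-D3(BJ)/def2-SVP to M06-2X/def2-TZVP//B3LYP-D3(BJ)/def2-SVP, in electronic energy in the gas phase, raises the barrier, counted from the separated molecules, by 4.7 kcal/mol. The medium comes at the end. In the one polar model, going from the gas phase to a conductor-like polarizable continuum model of acetonitrile at B3LYP-D3(BJ)/def2-SVP, in electronic energy, raises the barrier, counted from the separated molecules, by 1.3 kcal/mol. In the other, going from the gas phase to the SMD (solvation model based on density) continuum model of acetonitrile at B3LYP-D3(BJ)/def2-SVP, in electronic energy, moves the barrier, counted from the separated molecules, by 1.0 kcal/mol, which counts as about the same. For the second solvent, going from the gas phase to the SMD (solvation model based on density) continuum model of toluene at B3LYP-D3(BJ)/def2-SVP, in electronic energy, moves the barrier, counted from the separated molecules, by 0.8 kcal/mol, which counts as about the same.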